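Start at the reactant end of the path, where no bond has started to change and the two partners are still two molecules, `COC(=O)c1cccoc1=O` and `C=CC(F)(F)C(F)(F)F`. The whole step, with labels on the reacting atoms: `COC(=O)[c:6]1c(=O)o[cH:9][cH:1][cH:2]1.FC(F)(F)C(F)(F)[CH:8]=[CH2:5]>>COC(=O)[C@@:6]12C(=O)O[C@@H:9]([CH:1]=[CH:2]1)[CH2:5][C@H:8]2C(F)(F)C(F)(F)F`. The step drawn here, read from left to right, is a Diels-Alder reaction of a 2-pyrone with an alkene.

Pyrone partner, walked round so I can redraw it later. It is a six-membered ring of five carbons and one oxygen. From the ester-bearing carbon the ring runs C6, the ring carbonyl carbon, the ring oxygen, C9, C1, C2, and back to C6. Drawn with localised bonds, the ring has its double bonds at C6-C2 and C1-C9, so C6, C2, C1 and C9 make up the diene, with C6 and C9 as its ends. Those two ends carry quite different things. C6 has no hydrogen: it bears the methyl ester group and is also bonded to the ring carbonyl carbon, so two carbonyl carbons sit directly on it. C9 bears one hydrogen and is bonded to the ring oxygen. C2 and C1, the inner pair, bear one hydrogen each.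

Alkene partner: C8 and C5 are its two carbons. C5 is a methylene end with two hydrogens. C8 bears one hydrogen and the pentafluoroethyl group, attached through that group's difluoromethylene carbon, with the trifluoromethyl group one carbon further out.

Now the bonds. Two bonds form: C6-C8 joins the ester-bearing end of the diene to the carbon with the pentafluoroethyl group, and C9-C5 joins the oxygen-bearing end to the methylene carbon. Nothing leaves, and no bond breaks outright. In the same step C8-C5 drops to a single bond, C6-C2 and C1-C9 each drop to a single bond, and C2-C1 rises to a double bond.

Product, `COC(=O)[C@@:6]12[CH:2]=[CH:1][C@@H:9]([CH2:5][C@H:8]1C(F)(F)C(F)(F)F)OC2=O`: a bridged bicycle with C6 and C9 as bridgeheads. Three bridges link them: C2 and C1, now the alkene; the ring carbonyl carbon and ring oxygen, carried over unchanged; and C8 and C5 from the alkene partner. C6 now has four carbon neighbours, with the methyl ester group still on it. C9 keeps its hydrogen and its ring oxygen. C8 keeps the pentafluoroethyl group, and C5 is a methylene between C8 and C9.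

A bond's progress is the share made of its change in Wiberg bond order from end to end of the path; the energies, electronic, in the gas phase, at B3LYP-D3(BJ)/def2-SVP, count from the complex of the two partners. 21.9 kcal/mol up to the saddle point, -19.3 kcal/mol from end to end of the path. The saddle point in numbers: C6-C8 2.34 Å (bond order 0.32) and C9-C5 2.07 Å (bond order 0.45). 40%: so far, on the mean, the two forming bonds have come at the saddle point; over 181 steps of the class, computed alike, the median is 40%, and the middle eight tenths run from 37% to 43%: this step lies inside that span. Up to a reaction energy of -14.4 kcal/mol, their median, these steps make up the more downhill half, with saddle points at a median of 40%; the other half at 41%: within a point of each other: in this class the two halves do not part; this step is of the more downhill half. Beside two other classes computed alike, from the most downhill on, each with its median reaction energy and the median of how far the bonds have come at its saddle points: a 1,3-dipolar cycloaddition of an azimine to an alkyne, 417 steps: -50.3 kcal/mol, 30%; this step's class, 181 steps: -14.4 kcal/mol, 40%; a sulfoxide syn elimination, 70 steps: +1.4 kcal/mol, 50%. In this step's class the bonds have come within 3 points of the class's median in eight of ten or more of the steps: so much to allow for on a next step of the class. At the more reliable ωB97M-V/def2-TZVP the median reaction energy for this step's class would be about -21 kcal/mol in place of -14.4 kcal/mol. At ωB97M-V/def2-TZVP the median reaction energy for the sulfoxide syn elimination would be about +10 kcal/mol in place of +1.4 kcal/mol.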